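Notes to self on `COC(=O)C[N+:4](=[CH2:8])[O-:3].N#C[C:7]#[C:1]C#N>>COC(=O)C[N:4]1[CH2:8][C:7](C#N)=[C:1](C#N)[O:3]1`. Start with the drawing. In `COC(=O)C[N+:4](=[CH2:8])[O-:3]` the three reacting atoms run C8, N4, O3: C8 is a bare methylene end, N4 carries the formal positive charge and a methylene group that leads on to a methyl ester, and O3 carries the formal negative charge. In `N#C[C:7]#[C:1]C#N` the triple bond C7-C1 has a cyano group on each carbon, and the molecule is symmetric as drawn.

Two bonds form: C8-C7 is a new bond and O3-C1 is a new bond. C8-N4 drops to a single bond. C7-C1 goes from triple to double as drawn. The product `COC(=O)CN1CC(C#N)=C(C#N)O1` holds a ring of five atoms, with the two cyano groups on the ring double bond and the ester arm still hanging from the nitrogen. At the saddle point the reacting atoms form a ring of five atoms as well.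

What I want pinned down for later: how high is the barrier, and how does that number depend on the level applied to the same geometries? What do the continuum solvents do to it?

Convention, said once: unless something else is named, an energy here is an electronic energy at ωB97M-V/def2-TZVP on geometries from B3LYP-D3(BJ)/def2-SVP in the gas phase, and a barrier is counted from the separated molecules.

For the climb to this saddle point I get a barrier in electronic energy above the separated molecules at ωB97M-V/def2-TZVP//B3LYP-D3(BJ)/def2-SVP in the gas phase that comes to 3.3 kcal/mol.

Now the levels side by side, geometries untouched: the barrier in electronic energy above the separated molecules in the gas phase, always with the saddle point and the minima on both sides as optimised at B3LYP-D3(BJ)/def2-SVP, comes to -0.4 kcal/mol at B3LYP-D3(BJ)/def2-SVP, -1.5 kcal/mol at B3LYP-D3(BJ)/6-31G(d), 4.4 kcal/mol at M06-2X/def2-TZVP, 5.8 kcal/mol at ωB97X-D/def2-TZVP and 3.3 kcal/mol at ωB97M-V/def2-TZVP. Note the signs in that row when quoting any single value.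

Next, each one against the level of the geometry itself. With the other small basis, going from B3LYP-D3(BJ)/def2-SVP to B3LYP-D3(BJ)/6-31G(d)//B3LYP-D3(BJ)/def2-SVP, in electronic energy in the gas phase, lowers the barrier, counted from the separated molecules, by 1.1 kcal/mol. For the next functional, going from B3LYP-D3(BJ)/def2-SVP to M06-2X/def2-TZVP//B3LYP-D3(BJ)/def2-SVP, in electronic energy in the gas phase, raises the barrier, counted from the separated molecules, by 4.8 kcal/mol. And then, going from B3LYP-D3(BJ)/def2-SVP to ωB97X-D/def2-TZVP//B3LYP-D3(BJ)/def2-SVP, in electronic energy in the gas phase, raises the barrier, counted from the separated molecules, by 6.3 kcal/mol.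

Solvent comes at the end, four variants, all at the level of the geometry. For toluene, going from the gas phase to a conductor-like polarizable continuum model of toluene at B3LYP-D3(BJ)/def2-SVP, in electronic energy, moves the barrier, counted from the separated molecules, by 0.0 kcal/mol, which counts as about the same. With the second toluene model, going from the gas phase to the SMD (solvation model based on density) continuum model of toluene at B3LYP-D3(BJ)/def2-SVP, in electronic energy, moves the barrier, counted from the separated molecules, by 0.5 kcal/mol, which counts as about the same. For acetonitrile, going from the gas phase to a conductor-like polarizable continuum model of acetonitrile at B3LYP-D3(BJ)/def2-SVP, in electronic energy, moves the barrier, counted from the separated molecules, by 0.2 kcal/mol, which counts as about the same. Finally, going from the gas phase to the SMD (solvation model based on density) continuum model of acetonitrile at B3LYP-D3(BJ)/def2-SVP, in electronic energy, moves the barrier, counted from the separated molecules, by 0.8 kcal/mol, which counts as about the same.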